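I start with the drawing: `CC(C)/[CH:2]=[S+:8]/[O-:9].C/[CH:4]=[CH:1]\c1ccco1>>CC(C)[C@H:2]1[S:8][O:9][C@@H:4](C)[C@H:1]1c1ccco1`. C2 carries an isopropyl group and one hydrogen, and it is double-bonded to S8. S8 carries O9, with a formal positive charge on S8 and a formal negative charge on O9. On the alkene, C1 carries the furan ring and C4 carries the methyl group. C2-C1 forms and O9-C4 forms, so two bonds form. C2-S8 drops to a single bond. C1-C4 drops to a single bond. The product ring holds five atoms: C2, S8, O9, C4 and C1.

As drawn, from left to right, this step is a 1,3-dipolar cycloaddition of a sulfine (a thiocarbonyl oxide) to an alkene.

What should the climb cost, from the structures alone? The forecaster reasoned that the carbon-sulfur pi bond of a sulfine is weak. It thought this dipole should be fairly reactive. It expected the groups around the reacting atoms to add to the barrier. And the whole step? The forecaster reasoned that two pi bonds would be traded for two new sigma bonds. It reasoned that the charge separation of the sulfine would be neutralised. It expected the lost conjugation between alkene and furan ring to cost something. The cycloadduct should lie below the separated reactants.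

Now I need numbers. Energies are given in electronic energy at ωB97M-V/def2-TZVP//B3LYP-D3(BJ)/def2-SVP in the gas phase, unless something else is named, and a barrier is counted from the separated molecules. The calculation gives a barrier in electronic energy above the separated molecules at ωB97M-V/def2-TZVP//B3LYP-D3(BJ)/def2-SVP in the gas phase that comes to 18.2 kcal/mol. The blind forecast of 13.0 kcal/mol for the barrier in electronic energy above the separated molecules at ωB97M-V/def2-TZVP//B3LYP-D3(BJ)/def2-SVP in the gas phase came out 5.2 kcal/mol too low.

Where did I count from? The separated molecules. I move the zero to the complex that the two partners form. That leaves me with a barrier in electronic energy above the complex of the two partners at ωB97M-V/def2-TZVP//B3LYP-D3(BJ)/def2-SVP in the gas phase that comes to 24.7 kcal/mol.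

I stay with this pair of zeros for one more number, taken on the geometries' own terms. Counted from the complex of the two partners the barrier in electronic energy at B3LYP-D3(BJ)/def2-SVP in the gas phase is 9.6 kcal/mol higher than counted from the separated molecules. One caution: in a basis of this size each partner borrows the other's basis functions once the two are close, which lowers the complex and the transition state by a few kcal/mol against the separated molecules (basis-set superposition).

Now I keep the structures and change the level. With the saddle point and the minima on both sides kept as optimised at B3LYP-D3(BJ)/def2-SVP, the barrier in electronic energy above the separated molecules in the gas phase comes to 6.9 kcal/mol at B3LYP-D3(BJ)/def2-SVP, 20.2 kcal/mol at B3LYP/6-31G(d), 7.5 kcal/mol at B3LYP-D3(BJ)/6-31G(d), 9.6 kcal/mol at M06-2X/6-31G(d) and 18.2 kcal/mol at ωB97M-V/def2-TZVP. I take the shifts one by one. Set against B3LYP-D3(BJ)/def2-SVP, B3LYP/6-31G(d)//B3LYP-D3(BJ)/def2-SVP raises the barrier, counted from the separated molecules, by 13.3 kcal/mol, both in electronic energy in the gas phase. Now the second. Set against B3LYP-D3(BJ)/def2-SVP, B3LYP-D3(BJ)/6-31G(d)//B3LYP-D3(BJ)/def2-SVP moves the barrier, counted from the separated molecules, by 0.6 kcal/mol, which counts as about the same, both in electronic energy in the gas phase. One shift remains. Set against B3LYP-D3(BJ)/def2-SVP, M06-2X/6-31G(d)//B3LYP-D3(BJ)/def2-SVP raises the barrier, counted from the separated molecules, by 2.7 kcal/mol, both in electronic energy in the gas phase.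

Where does the step lead? It ends with a -36.3 kcal/mol reaction energy in electronic energy between the separate, relaxed molecules of the two sides at ωB97M-V/def2-TZVP//B3LYP-D3(BJ)/def2-SVP in the gas phase. The blind forecast of -30.0 kcal/mol for the reaction energy in electronic energy between the separate, relaxed molecules of the two sides at ωB97M-V/def2-TZVP//B3LYP-D3(BJ)/def2-SVP in the gas phase came out 6.3 kcal/mol too high. The path closes on a -25.6 kcal/mol reaction energy in electronic energy between the minima at the two ends of the path at ωB97M-V/def2-TZVP//B3LYP-D3(BJ)/def2-SVP in the gas phase. I also note a -28.7 kcal/mol reaction energy in electronic energy between the minima at the two ends of the path at B3LYP-D3(BJ)/def2-SVP in the gas phase.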